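`C[Si](C)(C)O[C@H:1]1[CH:4]=[CH:7][O:5]1`

Notes to self: the ring carbon C1 carries a trimethylsilyloxy group and one hydrogen, and it is bonded to C4 and to the ring oxygen O5, as drawn in `C[Si](C)(C)O[C@H:1]1[CH:4]=[CH:7][O:5]1>>C[Si](C)(C)O/[CH:1]=[CH:4]/[CH:7]=[O:5]`. As drawn, from left to right, this step is a four-electron ring opening of a 2H-oxete. The reactant has a four-membered ring of C1, C4, C7 and O5, with a double bond between C4 and C7, and each of these two carbons bears one hydrogen. C1 is a stereocentre in this drawing. O5-C1 breaks. O5-C7 rises to a double bond, C4-C1 rises to a double bond, and C7-C4 drops to a single bond. The product is an open chain: the silyloxy oxygen on C1, an E double bond from C1 to C4, and C7 as an aldehyde carbon with O5 as its carbonyl oxygen. A barrier is counted from the reactant at its lowest located minimum; the barriers told here are electronic energies, all at B3LYP-D3(BJ)/def2-SVP; the geometries are those optimised in the gas phase, and a solvent model enters by single-point energies on them. This step has a barrier of 9.8 kcal/mol in the gas phase and one of 9.0 kcal/mol in a conductor-like polarizable continuum model of toluene; that makes a shift of -0.8 kcal/mol. Across the 318 steps counted in this class, the median of the shifts is -0.9 kcal/mol, and -1.3 kcal/mol to -0.4 kcal/mol is the span of eight in ten; this step belongs to those counted and lies within that span. As for a further step of this class, the estimate of the barrier in the conductor-like model of toluene is the value in the gas phase less 0.9 kcal/mol, in most cases within 0.5 kcal/mol, the farthest that the span runs from its median; the margin is on the shift alone, not on how true the continuum model is; with 0.5 kcal/mol of margin on 0.9 kcal/mol, eight cases of ten share the sign of the shift, while its size runs from -1.3 kcal/mol to -0.4 kcal/mol. With this step's own numbers the rule reads 9.8 kcal/mol less 0.9 kcal/mol, or 8.9 kcal/mol, while the conductor-like model of toluene gives 9.0 kcal/mol, a distance of 0.1 kcal/mol, inside the margin; had nothing been taken off, 0.8 kcal/mol would lie between the two.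

How often such an estimate holds was counted on some computed cases of the class; for further cases it may hold less often.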